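The question is which bonds change in the step `C[C:6](=O)[N:4](C)[O:7][CH2:8]C>>C[C:6](=O)[N+:4](C)([O-:7])[CH2:8]C` and what correction its barrier carries. As drawn, the reacting nitrogen N4 of the reactant bears three groups: a methyl group, an acetyl group attached through its carbonyl carbon C6, and the oxygen O7. O7 has one further partner, the methylene carbon C8 of an ethyl group. A carbon-nitrogen bond forms and a carbon-oxygen bond breaks: this pattern the step shares with the other members of its class, steps that start from one molecule, all from two public data sets, all recomputed at one level. Of a structure only the changing bonds, and which of them have an atom in common, decide on membership; 10 non-hydrogen atoms is the largest member's size. The reactant is one neutral molecule, an amide with a nitrogen-oxygen single bond. Beyond O7, C8 holds two hydrogens and the methyl end of the ethyl group, and C6 holds the carbonyl oxygen and a second methyl group. In the step the ethyl group changes its partner: C8-O7 breaks, and C8-N4 forms as a new bond. The two changing bonds have C8 in common. The product `C[CH2:8][N+:4](C)([O-:7])[C:6](C)=O` carries the ethyl group on N4, which now bears a positive formal charge, while O7, bonded to N4 alone, bears a negative formal charge. B3LYP-D3(BJ)/def2-SVP, gas phase, for energies, geometries and harmonic frequencies alike; in this class one molecule passes through the saddle point, and both barriers count from the minimum at the reactant end of the path. No vibration is ever at rest; what all of them keep at absolute zero is the zero-point energy, and its change enters the barrier. This step's barrier is 77.8 kcal/mol in electronic energy and 75.6 kcal/mol with zero-point energy: a correction of -2.2 kcal/mol. 111 steps counted for the class: a median correction of -1.9 kcal/mol, four in five between -2.2 kcal/mol and -1.4 kcal/mol; this step's correction lies at the lower end of that range. With only the electronic barrier of a further step in hand: take off 1.9 kcal/mol, keep 0.5 kcal/mol as margin; at least four of five counted steps lay inside. For this step the median correction gives 75.9 kcal/mol, the computed barrier 75.6 kcal/mol: a gap of 0.3 kcal/mol, inside the margin.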